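Start with what the drawing settles. `CS(=O)(=O)[N:1]=[N+:3]=[N-:6].C[CH:4]=[CH2:5]>>CS(=O)(=O)[N:1]1[N:3]=[N:6][C@H:4](C)[CH2:5]1` is the methyl member: the azide `CS(=O)(=O)[N:1]=[N+:3]=[N-:6]` carries a sulfonyl group on N1, and the alkene `[CH2:5]=[CH:4]C` carries a methyl group on C4, with C5 as its bare methylene end. The second member keeps the azide and replaces that alkene by `[CH2:5]=[CH:4][Se]C`, with a methylseleno group on C4 in place of the methyl group. What must happen is fixed by the same drawing: N1-C5 forms, N6-C4 forms, and N1, N3, N6, C4 and C5 close into a ring of five atoms. The group that varies thus sits on an atom that gains a bond, and nothing else differs between the two members.

What would that one swap be expected to do? The forecaster reasoned that the sulfonyl group would leave the azide short of electrons. It reasoned that electron density would then pass from the filled orbital of the alkene into the empty orbital of the azide. It expected the methyl group to be only a weak donor. Selenium should be the stronger donor through its lone pairs, and those lone pairs should raise the filled orbital of the alkene. It expected the larger share of that orbital to sit on C5, where N1 would attack. The forecaster expected the methylseleno alkene to have the lower barrier, and it guessed at a definite size for the gap.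

Now the barriers: unless the sentence names something else, read every energy as electronic energy at ωB97M-V/def2-TZVP on geometries from B3LYP-D3(BJ)/def2-SVP in the gas phase and every barrier as measured from the separated molecules. The blind forecast that the methylseleno member would have the lower barrier does not hold: the barrier in electronic energy above the separated molecules at ωB97M-V/def2-TZVP//B3LYP-D3(BJ)/def2-SVP in the gas phase for the methyl member, 19.4 kcal/mol, is lower than that for the methylseleno member, 20.5 kcal/mol. On the size of the gap, the blind forecast of 4.0 kcal/mol for the gap by which the methylseleno member would lie below the other, both barriers taken in electronic energy above the separated molecules at ωB97M-V/def2-TZVP//B3LYP-D3(BJ)/def2-SVP in the gas phase, came out 5.1 kcal/mol too large. Taken from one member to the other, the barrier in electronic energy above the separated molecules at ωB97M-V/def2-TZVP//B3LYP-D3(BJ)/def2-SVP in the gas phase of the methylseleno member lies 1.1 kcal/mol above that of the methyl member.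

A barrier alone leaves open what the two transition states look like, and that has to be asked bond by bond. By bond order is meant the Wiberg bond order in the IAO basis, by charge the IAO charge, at B3LYP-D3(BJ)/def2-SVP. Where on the path does each transition state stand? The transition state is early in both members.

The group that varies stands on C4. The bond to ask about now is N6-C4, and beside it N1-C5 at the other end of the alkene. How far has each come in the methylseleno member? N1-C5 and N6-C4 are about equally far along at the transition state of the methylseleno member. And across the pair? The two members are about the same in the share of its change in bond order that N1-C5 has made, the share of its change in bond order that N6-C4 has made, the charge on N1, the charge on N6 and the charge on C5, all at the transition state.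

That leaves the atom that carries the group: what charge does C4 have at each transition state? The charge on C4 at the transition state of the methyl member, -0.11 e, is more positive than that at the transition state of the methylseleno member, -0.28 e.

A transition state is one point on the path, and the end of the step still has to be asked about. The products are `C[C@@H]1CN(S(C)(=O)=O)N=N1` and `C[Se][C@H]1CN(S(C)(=O)=O)N=N1`, and the open question is how they stand in energy against the starting molecules. The reaction energy in electronic energy between the separate, relaxed molecules of the two sides at ωB97M-V/def2-TZVP//B3LYP-D3(BJ)/def2-SVP in the gas phase for the methyl member, -31.4 kcal/mol, is lower than that for the methylseleno member, -29.7 kcal/mol.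

One question is left: do the two barriers look any different at the level used for the geometries? The barrier in electronic energy above the separated molecules at B3LYP-D3(BJ)/def2-SVP in the gas phase for the methyl member, 12.7 kcal/mol, and that for the methylseleno member, 12.0 kcal/mol, are about the same.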